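`C[C@@H]1[CH2:9][CH2:4][C@@H:5]1[O:8]C`

As drawn, the four-membered ring carries a methoxy group on C5, and the ring carbon on the other side of C5 from C4 carries a methyl group. C4 and C9 are plain methylene carbons, bonded to each other. The reaction is `C[C@@H]1[CH2:9][CH2:4][C@@H:5]1[O:8]C>>C[C@@H]1[CH2:9][C@@H:5]1[CH2:4][O:8]C`. C4-C9 breaks and O8-C5 breaks, and C5-C9 forms and O8-C4 forms. The four-membered ring gives way to a three-membered ring of C5, C9 and the methyl-bearing carbon. C4 ends up outside that ring as a methylene carbon between C5 and O8. On both sides of the arrow, O8 keeps its methyl group.

The forecaster pictured a double shift in which O8 and C9 trade places across the C4-C5 edge through a single transition state. The forecaster reasoned that a saturated framework would offer no pi system to help the bridging. It reasoned that the bonds would have to stretch all at once, and it guessed a barrier from that. The forecaster thought that O8 could bridge C4 and C5 through its lone pairs, while C9 could not do so as comfortably. It expected O8-C5 to loosen first and C9 to swing over from C4 to C5 only then. The forecaster judged that the transition state should lie near the middle of the path. It expected C4-C9 and C5-C9 to stand about midway when the oxygen bridge peaks. It expected the mismatch between the two migrating partners to make the path run in two stages, oxygen migration and then carbon migration.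

Now the path itself, from the reactant end. The level is B3LYP-D3(BJ)/def2-SVP in the gas phase and the energies are given in electronic energy, unless something else is named; a barrier is counted from the minimum at the reactant end of the path. Bond orders are Wiberg bond orders in the IAO basis.

Where does the transition state lie? The transition state comes at 49% of the stretch of the path in which the bonds change. Attention goes to C4 and C5 here, where the four bonds meet: 49% into the stretch of the path in which the bonds change, the electronic energy at B3LYP-D3(BJ)/def2-SVP in the gas phase stands at 94.2 kcal/mol above the minimum at the reactant end of the path; C5-C9 is 1.92 Å long (bond order 0.37), O8-C4 is 2.17 Å long (0.30), C4-C9 is 2.33 Å long (0.36), O8-C5 is 1.97 Å long (0.31). The blind forecast that the transition state would be central holds: judged by how far the bond changes have come at the transition state, 50% on average (under 40% early, over 60% late), the transition state is central; the per cent of the stretch says where it lies on the way, which is another measure.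

How high is that point above the start? The calculation gives a barrier in electronic energy above the minimum at the reactant end of the path at ωB97M-V/def2-TZVP//B3LYP-D3(BJ)/def2-SVP in the gas phase that comes to 99.4 kcal/mol. Beside it stands a barrier in electronic energy above the minimum at the reactant end of the path at B3LYP-D3(BJ)/def2-SVP in the gas phase that comes to 94.2 kcal/mol. The blind forecast of 62.0 kcal/mol for the barrier in electronic energy above the minimum at the reactant end of the path at B3LYP-D3(BJ)/def2-SVP in the gas phase was 32.2 kcal/mol too low.

Do the four bonds change together or one after the other? O8-C5 reaches half of its change at 37% of the stretch of the path in which the bonds change, and C4-C9 reaches half of its change at 41% of that stretch. On the two new bonds, C5-C9 reaches half of its change at 56% of that stretch, and O8-C4 reaches half of its change at 63% of that stretch. The blind forecast that O8-C5 would change before C5-C9 along the path holds: along the path C5-C9 lags behind O8-C5. As for the shape of the path, the forecast that the path would run in two stages does not hold: the path runs in one stage.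

On the way down, the bonds to watch are C4-C9 and O8-C5: 96% into the stretch of the path in which the bonds change, the electronic energy at B3LYP-D3(BJ)/def2-SVP in the gas phase stands at 43.4 kcal/mol above the minimum at the reactant end of the path; C5-C9 is 1.56 Å long (bond order 0.90), O8-C4 is 1.81 Å long (0.80), C4-C9 is 2.52 Å long (0.02), O8-C5 is 2.30 Å long (0.02). At 96% of that stretch the path is not yet at its end: the energy there lies 37.6 kcal/mol above the minimum at the product end of the path. The whole step carries a reaction energy in electronic energy between the minima at the two ends of the path at B3LYP-D3(BJ)/def2-SVP in the gas phase that comes to 5.8 kcal/mol.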